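The groups around the reacting atoms can be read straight off the drawing: `CO[B:5](OC)[CH2:6]/[CH:1]=[CH:4]/c1ccco1>>CO[B:5](OC)[C@H:4](c1ccco1)[CH:1]=[CH2:6]`. On the left, boron B5 carries two methoxy groups and is bonded to the methylene carbon C6. C6 is joined to C1, C1 is double-bonded to C4, and C4 carries the furan ring. On the right, B5 sits on C4, which also bears the furan ring, and C1 and C6 make up a terminal vinyl group. B5-C4 forms, B5-C6 breaks, C6-C1 rises to a double bond and C1-C4 drops to a single bond. As drawn, from left to right, this step is a 1,3-borotropic shift of an allylboron compound.

From these structures the forecaster pictured one cyclic transition state with B5 bridging C6 and C4. The forecaster reasoned that no intermediate would be needed. The two methoxy groups should make boron a weaker electrophile, and that should raise the cost of engaging the alkene. The furan ring on C4 should lower the barrier somewhat. The forecaster concluded that the barrier would come from balancing these two effects. The forecaster argued that the step would be uphill because the conjugation between alkene and furan ring would be lost. An uphill step should have a transition state resembling the product, so the forecaster judged that it would be late. The bonds at boron should change together because one bridged geometry would couple them. The path should run in a single stage through its one transition state.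

Now to the path itself. Unless something else is named, an energy here is an electronic energy at B3LYP-D3(BJ)/def2-SVP in the gas phase and a barrier is counted from the minimum at the reactant end of the path. Bond orders are Wiberg bond orders in the IAO basis.

On the climb, look at the two bonds at boron, B5-C4 and B5-C6: 49% of the way along the stretch of the path in which the bonds change, the electronic energy at B3LYP-D3(BJ)/def2-SVP in the gas phase lies 40.2 kcal/mol above the minimum at the reactant end of the path; B5-C4 measures 2.00 Å (bond order 0.34), B5-C6 measures 1.84 Å (0.57).

Where does the transition state lie? The transition state is reached at 57% of the stretch of the path in which the bonds change. The blind forecast that the transition state would be late does not hold: early or late is judged here by the bond orders: on average the two forming and breaking bonds have come 51% of their way at the transition state (early under 40%, late over 60%), which makes it central; the place on the way, in per cent of the stretch, is a second measure.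

How high is the top? One value is a 40.6 kcal/mol barrier above the minimum at the reactant end of the path, in electronic energy at ωB97M-V/def2-TZVP//B3LYP-D3(BJ)/def2-SVP in the gas phase. The path's own value is a 41.6 kcal/mol barrier above the minimum at the reactant end of the path, in electronic energy at B3LYP-D3(BJ)/def2-SVP in the gas phase. The blind forecast of 28.0 kcal/mol for the barrier in electronic energy above the minimum at the reactant end of the path at B3LYP-D3(BJ)/def2-SVP in the gas phase came out 13.6 kcal/mol too low.

Turning to each bond at boron, B5-C4 has made half of its change by 58% of the stretch of the path in which the bonds change, and B5-C6 has made half of its change by 55% of that stretch. As to the sequence, the blind forecast that the two bonds would change together along the path is left without a verdict here. On the shape of the path, the forecast that the path would run in one stage holds: the path runs in one stage.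

Now to B5, C4 and C6 on the descent: 75% of the way along the stretch of the path in which the bonds change, the electronic energy at B3LYP-D3(BJ)/def2-SVP in the gas phase lies 34.3 kcal/mol above the minimum at the reactant end of the path; B5-C4 measures 1.71 Å (bond order 0.69), B5-C6 measures 2.22 Å (0.21). From the point at 75% of that stretch the energy has 26.8 kcal/mol yet to fall to the minimum at the product end of the path. The calculation gives a 7.5 kcal/mol reaction energy between the minima at the two ends of the path, in electronic energy at B3LYP-D3(BJ)/def2-SVP in the gas phase.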